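`[CH2:6]=[N+:2]=[N-:4].CC/[CH:8]=[CH:5]/[N+](=O)[O-]>>CC[C@H:8]1[N:4]=[N:2][CH2:6][C@@H:5]1[N+](=O)[O-]`

`[CH2:6]=[N+:2]=[N-:4].O=[N+]([O-])/[CH:5]=[CH:8]/C1CC1>>O=[N+]([O-])[C@H:5]1[CH2:6][N:2]=[N:4][C@@H:8]1C1CC1`

The pair shown is made of two reactions of a single class: from left to right as drawn, a 1,3-dipolar cycloaddition of a diazo compound to an alkene each time.

Both reactions share their diazo partner, `[CH2:6]=[N+:2]=[N-:4]`, a chain that runs from the methylene carbon C6 through N2 to N4, and both share an alkene partner with a nitro group on C5. The left-hand side of the ethyl member consists of that diazo compound and `CC/[CH:8]=[CH:5]/[N+](=O)[O-]`; the left-hand side of the cyclopropyl member consists of the same diazo compound and `O=[N+]([O-])/[CH:5]=[CH:8]/C1CC1`. On the right-hand side of each stands one molecule, `CC[C@H:8]1[N:4]=[N:2][CH2:6][C@@H:5]1[N+](=O)[O-]` for the ethyl member and `O=[N+]([O-])[C@H:5]1[CH2:6][N:2]=[N:4][C@@H:8]1C1CC1` for the cyclopropyl member, with a five-membered ring made up of C5, C6, N2, N4 and C8. Two bonds are present there that the left-hand side lacks: C6-C5 forms and N4-C8 forms. C6-N2 drops to a single bond, and C5-C8 drops to a single bond. The formal charges on N2 and N4 are gone. The one group changed from member to member is the substituent on C8, ethyl in the ethyl member and cyclopropyl in the cyclopropyl member. On both sides of each reaction it sits directly on C8, an atom whose bonds change: an alkene carbon on the left-hand side, a ring carbon bonded to N4 and C5 on the right-hand side.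

Reactants and products keep their gas-phase structures, and the solvent model is applied to these in a single-point calculation; a reaction energy is, for both members, the difference between the separate, relaxed molecules of the two sides, left-hand side subtracted from right-hand side; lower means further towards the negative; at 1.0 kcal/mol or less apart, two reaction energies are too close to call; the four reaction energies are electronic energies, computed at B3LYP-D3(BJ)/def2-SVP.

In the gas phase the ethyl member shows a reaction energy of -34.0 kcal/mol, the cyclopropyl member one of -31.2 kcal/mol, so that the ethyl member lies 2.8 kcal/mol lower.

For the reaction energy in a conductor-like polarizable continuum model of acetonitrile the calculation returns -34.8 kcal/mol for the ethyl member and -31.9 kcal/mol for the cyclopropyl member, so that the ethyl member lies 2.9 kcal/mol lower.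

On paper, the cyclopropyl member's reaction forwards and the ethyl member's backwards add up to an exchange, whose energy is the cyclopropyl member's reaction energy less the ethyl member's.

Putting the conductor-like model of acetonitrile in place of the gas phase shifts the ethyl member's reaction energy by -0.8 kcal/mol and the cyclopropyl member's by -0.7 kcal/mol: the difference goes from +2.8 kcal/mol to +2.9 kcal/mol, a change of 0.1 kcal/mol.

Within the class (132 counted pairs from 150 reactions), the median sizes are 1.6 kcal/mol for the shift of a reaction energy and 0.6 kcal/mol for the change of a difference; in eight pairs out of ten the change stays at 1.3 kcal/mol or less; of 92 pairs with a lower member in the gas phase, that member is still the lower in the conductor-like model of acetonitrile in 84, the other one in none, and the call is too close in 8; this pair is part of that count.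

Looking ahead to the next pair of this class, the difference in the gas phase is kept as the estimate in the conductor-like model of acetonitrile, with 1.3 kcal/mol either way covering eight cases out of ten; the lower member stays the lower in 84 of 92 pairs that can be ranked; for a single reaction energy the median shift is 1.6 kcal/mol, two times the difference's 0.6 kcal/mol or more; agreement between the two settings is counted; the accuracy of the continuum model is a separate matter.

Held against that rule, this pair's difference changes by 0.1 kcal/mol, within the rule's 1.3 kcal/mol; and the ethyl member keeps the lower reaction energy from the gas phase to the conductor-like model of acetonitrile.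

How often such an estimate holds was counted on some computed cases of the class; for further cases it may hold less often.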